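One bond has to be made in `COC(OC)[N+:5](=[CH2:3])[CH-:6]/[CH:8]=[CH:4]/C>>COC(OC)[N:5]1[CH2:3][C@H:4](C)[CH:8]=[CH:6]1`: C3-C4 forms, and the drawing marks no bond as broken outright. N5-C3 drops to a single bond, C8-C4 drops to a single bond, and C6-C8 rises to a double bond. In the reactant `[CH2:3]=[N+:5]([CH-:6]/[CH:8]=[CH:4]/C)C(OC)OC`, N5 carries the formal positive charge and C6 the formal negative charge. C3 is the methylene end of the N5-C3 double bond, and C4, which bears the methyl group, is one end of the C8-C4 double bond. C8 is bonded to both C6 and C4, so the double bond of the vinyl part moves from C8-C4 to C6-C8. The chain runs from C3 through N5, C6 and C8 to C4, so a bond between its two ends closes a ring. The dimethoxymethyl group on N5 stands outside this chain and is drawn alike on both sides. The product `COC(OC)[N:5]1[CH:6]=[CH:8][C@@H:4](C)[CH2:3]1` is a neutral five-membered ring with one carbon-carbon double bond. There C3 is a ring methylene, C4 holds the methyl group, and N5 carries no formal charge. Open at this stage are the height of the barrier and the place of the transition state on the path.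

The step drawn here, read from left to right, is a 1,5-electrocyclisation of a C-vinyl azomethine ylide. Charges are IAO charges and bond orders are Wiberg bond orders in the IAO basis. What follows is electronic energy at B3LYP-D3(BJ)/def2-SVP in the gas phase, with each barrier counted from the minimum at the reactant end of the path, wherever nothing else is named. The path runs in one stage. The two atoms to look at along the path are C3 and C4. 1% of the way along the stretch of the path in which the bonds change, the electronic energy at B3LYP-D3(BJ)/def2-SVP in the gas phase lies 4.6 kcal/mol above the minimum at the reactant end of the path; C3-C4 measures 2.88 Å (bond order 0.23). How high does the path climb? The calculation puts the top at an 8.4 kcal/mol barrier above the minimum at the reactant end of the path, in electronic energy at B3LYP-D3(BJ)/def2-SVP in the gas phase. Beside it stands a 6.9 kcal/mol barrier above the minimum at the reactant end of the path, in electronic energy at ωB97M-V/def2-TZVP//B3LYP-D3(BJ)/def2-SVP in the gas phase. Where does the transition state lie? The transition state lies at 39% of the stretch of the path in which the bonds change. How far has the bond change come there? Judged by how far the bond change has come at the transition state, 30% (under 40% early, over 60% late), the transition state is early; the per cent of the stretch says where it lies on the way, which is another measure. At what point of the stretch has C3-C4 made half of its change? C3-C4 has made half of its change by 53% of the stretch of the path in which the bonds change. On the product side of the transition state, the bond to look at is again C3-C4. 75% of the way along the stretch of the path in which the bonds change, the electronic energy at B3LYP-D3(BJ)/def2-SVP in the gas phase lies 3.1 kcal/mol below the minimum at the reactant end of the path; C3-C4 measures 2.02 Å (bond order 0.81). From the point at 75% of that stretch the energy has 37.1 kcal/mol yet to fall to the minimum at the product end of the path. The step comes with a reaction energy that comes to -40.2 kcal/mol between the minima at the two ends of the path, in electronic energy at B3LYP-D3(BJ)/def2-SVP in the gas phase.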